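Start with what sits on the metal in this step: `CC1=C(C[C:2](c2sccc2C)=[O:3])C(=O)c2ccccc2C1=O.[RuH:6]<-1<-2<-3<-4<-5<-6(<-[cH]7[cH]6[cH]5[cH]2[cH]4[cH]37)[N](S(=O)(C)=O)CC[NH2:5]1>>CC1=C(C[C@H:2](c2sccc2C)[OH:3])C(=O)c2ccccc2C1=O.[Ru:6]<-1<-2<-3<-4<-56(<-[cH]7[cH]1[cH]2[cH]5[cH]4[cH]73)[NH:5]CC[N]6S(=O)(C)=O`. The ligands on Ru6 at the start include benzene and a mesylated ethylenediamine. Ru6 also holds the hydride H6, and N5 of the diamine holds H5, while the other nitrogen of the diamine carries the sulfonyl group. In kind, the step is a transfer of two hydrogens, one from ruthenium and one from nitrogen, to a carbonyl group. The carbonyl C2-O3 of the partner carries a methylthiophene ring on one side and, on the other, a methylene group joined to a methylnaphthoquinone. The origin of the energies and coordinates is OrbMol v2 (a neural network potential). By the drawing, C2-H6 and O3-H5 form while Ru6-H6 and N5-H5 break. At the start and at the end the two molecules form one complex.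

The forecaster was given the structures, the type of step, the method and a remark on the start, and no number. The forecaster pictured hydride H6 passing to C2 while the acidic proton H5 bonded to O3, all in one outer-sphere transfer. It judged that the sulfonyl-bearing nitrogen drew charge from the metal and made the hydride somewhat less eager, yet it reasoned that the same nitrogen helped the amido product by donating into ruthenium, and that the neutral benzene left the metal moderately electron-rich. It reasoned that the thiophene ring donated into the carbonyl and dulled C2, that the ring methyl partly offset this by crowding and twisting the ring, and that the electron-poor quinone beyond the methylene mildly activated C2. The forecaster expected a low climb from a hydrogen-bonded encounter minimum, as little charge built up when both hydrogens moved in concert. It expected the hydride to lead and H5 to lag, with H6 still partly bonded to the soft metal at the saddle point. It judged that the lost carbonyl conjugation and metal hydride bond were roughly repaid by the new carbon-hydrogen and oxygen-hydrogen bonds, by nitrogen donation to ruthenium and by a retained hydrogen bond from the alcohol to the amido centre, and it settled on a step just uphill.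

Now the calculation. Where does the hydride stand at the top? The hydride still bridges metal and carbon at the transition state, nearer to carbon, while the proton is on the move. At the top of the barrier C2-H6 measures 1.20 Å. For C2-H6 in the transition structure the forecast was 1.55 Å, 0.35 Å too long. Ru6-H6 is 2.00 Å at the top of the barrier. For Ru6-H6 at the saddle the guess stood at 1.72 Å, 0.28 Å too short. The proton side comes next. N5-H5 reads 1.12 Å at the top of the barrier, and O3-H5 is 1.42 Å at the top of the barrier. The heavy atoms and the angles complete the picture. At the top of the barrier O3-C2 is 1.32 Å, and at the top of the barrier Ru6-N5 comes to 2.10 Å. The angle Ru6-H6-C2 measures 146° at the top of the barrier, and the angle N5-H5-O3 measures 165° at the top of the barrier. No bond lengths are given for the start and the end, as too few were checked. In the final form C2 is an alcohol carbon and a stereocentre, and N5 stays on Ru6 as an amido nitrogen.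

Then the energies, the part you will want for planning. OrbMol v2 was fitted to ωB97M-V/def2-TZVPD; a small network trained at that level on like steps corrected its electronic energies. Electronic energies hold no zero-point energy, and a hydrogen moves in this step. Barriers count from the first minimum, as gas-phase electronic energy. The step has to clear an 18.6 kcal/mol barrier. Only one starting arrangement and conformer of the partners was followed. On the barrier the forecaster gave 9.0 kcal/mol, which is 9.6 kcal/mol too low. The step ends 6.4 kcal/mol above its start. The guess for the end minus the start, 2.0 kcal/mol, came out 4.4 kcal/mol too low. One last item for your notes on this catalyst. A stop on the way, at an ion pair in which only the hydride has moved, is not ruled out by this method, and it would mean a second saddle point.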